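On one partner a hydroxyl group sits on a carbon of a carbon-carbon double bond; on the other, the reacting carbon is an aldehyde carbon, with its oxygen, an ethyl group and a hydrogen. The reaction as drawn is `O[CH:3]=[CH2:7].CC[CH:6]=O>>CC[C:6](=O)[CH2:7][CH2:3]O`. The bonds that change in this step: a carbon-carbon bond forms, a carbon-hydrogen bond forms, a carbon-hydrogen bond breaks and a carbon-carbon double bond becomes a single bond; the members of its class, steps that start from two molecules, drawn from a public data set and recomputed here, share this pattern. Of a structure only the changing bonds, and which of them have an atom in common, decide on membership; 10 non-hydrogen atoms is the largest member's size. The enol `[CH2:7]=[CH:3]O` is vinyl alcohol: C3 bears the hydroxyl group and one hydrogen, and C7 is the methylene end of the double bond. The aldehyde `CC[CH:6]=O` is propanal: C6 is double-bonded to oxygen and carries the ethyl group and H6. H6 passes from C6 to C3: C6-H6 breaks and C3-H6 forms. In the same step C7-C6 forms, joining the two molecules through a new carbon-carbon bond, and C3-C7 drops to a single bond. At the saddle point C3, H6, C6 and C7 make up a ring of four atoms. What is new in the product `CC[C:6](=O)[CH2:7][CH2:3]O` is the link between the two former molecules: C6 is now a ketone carbon between the ethyl group and C7, C7 is a methylene group joined to C6 and C3, and C3 carries the former H6 beside the hydroxyl group. Electronic energies in the gas phase, barriers from the separated molecules; both levels on geometries from B3LYP-D3(BJ)/def2-SVP. This step's barrier reads 52.7 kcal/mol at B3LYP/def2-SVP and 48.0 kcal/mol at B3LYP-D3(BJ)/def2-SVP, a move by -4.7 kcal/mol. The class's own record, 86 steps computed alike: a median move of -5.7 kcal/mol, eight of ten from -7.4 kcal/mol to -4.2 kcal/mol: this step lies inside that span. The barrier at B3LYP-D3(BJ)/def2-SVP of a next step computed alike is estimated by its barrier at B3LYP/def2-SVP with the class's median added, give or take 1.7 kcal/mol: of the steps counted, eight of ten or more bear that out. If nothing is added, this step's barrier at B3LYP/def2-SVP is 4.7 kcal/mol off the one at B3LYP-D3(BJ)/def2-SVP; adding the median gives 47.0 kcal/mol and leaves 1.0 kcal/mol: within the allowance. This step belongs to the 86 steps counted.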